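`N#C/[CH:2]=[CH:3]\[CH2:6][N:5]=[N+:7]=[N-:1]>>N#C[C@H:2]([CH:3]=[CH2:6])[N:1]=[N+:7]=[N-:5]`

`CC(C)(C)/[CH:2]=[CH:3]\[CH2:6][N:5]=[N+:7]=[N-:1]>>CC(C)(C)[C@H:2]([CH:3]=[CH2:6])[N:1]=[N+:7]=[N-:5]`

Read from left to right, both reactions drawn here are of one class: each is a [3,3]-sigmatropic shift of an allylic azide (Winstein rearrangement).

The single change between the two structures is the group on C2: the cyano member carries a cyano group there, the tert-butyl member a tert-butyl group. The rest of the two drawings is identical. Each starting material is an allylic azide. C2 is joined to C3 by a double bond, C3 is joined to the methylene carbon C6, and C6 carries the azide chain through N5, with N7 in the middle and N1 as the terminal atom. In both members one new bond forms and one bond breaks: N1-C2 forms, and N5-C6 breaks. C3-C2 drops to a single bond, and C6-C3 rises to a double bond. The three nitrogens stay linked as a chain, and in the product the azide is attached through N1, with N5 as its terminal atom. The varied group sits directly on a reacting atom: C2 is the carbon that gains the bond to nitrogen. In each product C2 is a saturated carbon bearing one hydrogen, the azide and the varied group, while C3 and C6 make a terminal vinyl group. Each product is again an allylic azide, with a stereocentre at C2 as drawn.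

The zero of both barriers is the reactant at its lowest located minimum; no lower barrier is named where the two lie within 1.0 kcal/mol; the kind of energy and the level stay the same throughout: electronic energy, at B3LYP-D3(BJ)/def2-SVP; one set of geometries, from the gas phase, serves both media.

In the gas phase the barrier is 29.4 kcal/mol for the cyano member and 24.3 kcal/mol for the tert-butyl member; between the two lies a gap of 5.1 kcal/mol, the tert-butyl member being the lower.

For the cyano member the barrier in a conductor-like polarizable continuum model of acetonitrile is 29.1 kcal/mol, for the tert-butyl member it is 22.8 kcal/mol, a gap of 6.3 kcal/mol with the tert-butyl member as the lower.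

The change from the gas phase to the conductor-like model of acetonitrile moves the cyano member's barrier by -0.3 kcal/mol and the tert-butyl member's by -1.5 kcal/mol; the gap, the tert-butyl member's barrier less the cyano member's, goes from -5.1 kcal/mol to -6.3 kcal/mol: a move of 1.2 kcal/mol.

With 107 pairs of 83 reactions of this class counted, a single barrier moves by a median of 1.6 kcal/mol, the gap of a pair by a median of 1.3 kcal/mol, signs left aside; eight of ten gaps stay within 1.9 kcal/mol; 93 of the pairs have a gap that is called in the gas phase: in the conductor-like model of acetonitrile the order is kept in 89 of these, turned round in none and too close to call in 4; this pair is among those counted.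

Where a further pair of the class comes in, the gap in the conductor-like model of acetonitrile is usually found within 1.9 kcal/mol of the gap in the gas phase; a barrier by itself moves by 1.6 kcal/mol in the median, more than a gap (1.3 kcal/mol) but less than twice as far; these numbers are on the change of medium alone, not on how true the continuum model is.

This pair's gap moves by 1.2 kcal/mol, within the allowance of 1.9 kcal/mol; the pair's order holds: the tert-butyl member has the lower barrier in the gas phase and in the conductor-like model of acetonitrile.

How often such an estimate holds was counted on some computed cases of the class; for further cases it may hold less often.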